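Which groups sit on the reacting atoms? The step as drawn is `C1CC[CH:8]=[N+:5]([O-:9])C1.CCOC[C:6]#[CH:7]>>CCOC[C:6]1=[CH:7][O:9][N:5]2CCCC[C@@H:8]21`. In the six-membered ring of the nitrone `[O-:9][N+:5]1=[CH:8]CCCC1`, C8 carries one hydrogen and a ring methylene, while N5 carries O9 and a ring methylene. In the alkyne `[CH:7]#[C:6]COCC`, C6 bears the ethoxymethyl group and C7 bears a hydrogen. As drawn, from left to right, this step is a 1,3-dipolar cycloaddition of a nitrone to an alkyne. Two bonds form, C8-C6 and O9-C7; C8-N5 drops to a single bond, and C6-C7 stands as a double bond in the product. C8, N5, O9, C7 and C6 make up the ring of five atoms at the transition state.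

What should the barrier be? The forecaster reasoned that the ring would lock the nitrone in its reactive geometry. It thought the ring carbons flanking C8 and N5 would help only slightly. It reasoned that the ethoxymethyl group on C6 would leave the alkyne essentially unactivated. The barrier should then lie close to that of a plain alkyne with a simple nitrone. Loss of the alkyne's linearity and distortion of the dipole should cost energy. The forecaster judged that trading a triple bond and the nitrone's pi system for two sigma bonds would be strongly exothermic. It expected the ring junction at C8 to trim that gain slightly.

What must be fixed before any number can mean anything? Unless the sentence names something else, read every energy as electronic energy at ωB97M-V/def2-TZVP on geometries from B3LYP-D3(BJ)/def2-SVP in the gas phase and every barrier as measured from the separated molecules. How high, then, is the saddle point? The calculation arrives at a 10.4 kcal/mol barrier at ωB97M-V/def2-TZVP//B3LYP-D3(BJ)/def2-SVP in the gas phase, in electronic energy, above the separated molecules. The blind forecast of 15.0 kcal/mol for the barrier in electronic energy above the separated molecules at ωB97M-V/def2-TZVP//B3LYP-D3(BJ)/def2-SVP in the gas phase came out 4.6 kcal/mol too high.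

Is that the only barrier one could quote? The vibrations bring an 11.8 kcal/mol barrier at ωB97M-V/def2-TZVP//B3LYP-D3(BJ)/def2-SVP in the gas phase, in electronic energy with zero-point energy, above the separated molecules. Thermal terms lead on to an 11.2 kcal/mol barrier at ωB97M-V/def2-TZVP//B3LYP-D3(BJ)/def2-SVP in the gas phase, in enthalpy, above the separated molecules. The free energy of activation is the difference in free energy between the transition state and the reactants in their standard state, the quantity that enters the rate constant. Here the harmonic treatment yields a 24.6 kcal/mol barrier at ωB97M-V/def2-TZVP//B3LYP-D3(BJ)/def2-SVP in the gas phase, in free energy (harmonic, 1 atm), above the separated molecules. What does the handling of the low modes do? That treatment yields a 25.5 kcal/mol barrier at ωB97M-V/def2-TZVP//B3LYP-D3(BJ)/def2-SVP in the gas phase, in free energy (low modes after Grimme, 1 atm), above the separated molecules. And the standard state? The molar convention brings a 22.7 kcal/mol barrier at ωB97M-V/def2-TZVP//B3LYP-D3(BJ)/def2-SVP in the gas phase, in free energy (harmonic, 1 M), above the separated molecules, and with the low modes treated a 23.6 kcal/mol barrier at ωB97M-V/def2-TZVP//B3LYP-D3(BJ)/def2-SVP in the gas phase, in free energy (low modes after Grimme, 1 M), above the separated molecules.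

Does the electronic barrier depend on the method applied to the same structures? On the geometries optimised at B3LYP-D3(BJ)/def2-SVP, the saddle point's and those of the minima on both sides, the barrier in electronic energy above the separated molecules in the gas phase comes to 5.3 kcal/mol at B3LYP-D3(BJ)/def2-SVP, 4.1 kcal/mol at PBE0-D3(BJ)/def2-SVP, 8.4 kcal/mol at PBE0-D3(BJ)/def2-TZVP, 12.2 kcal/mol at ωB97X-D/def2-TZVP and 10.4 kcal/mol at ωB97M-V/def2-TZVP. Each can be set against the level that made the geometries. First, from B3LYP-D3(BJ)/def2-SVP to PBE0-D3(BJ)/def2-SVP//B3LYP-D3(BJ)/def2-SVP the barrier, counted from the separated molecules, falls by 1.2 kcal/mol; both barriers are in electronic energy in the gas phase. Next, from B3LYP-D3(BJ)/def2-SVP to PBE0-D3(BJ)/def2-TZVP//B3LYP-D3(BJ)/def2-SVP the barrier, counted from the separated molecules, rises by 3.1 kcal/mol; both barriers are in electronic energy in the gas phase. Finally, from B3LYP-D3(BJ)/def2-SVP to ωB97X-D/def2-TZVP//B3LYP-D3(BJ)/def2-SVP the barrier, counted from the separated molecules, rises by 6.9 kcal/mol; both barriers are in electronic energy in the gas phase.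

Where does the step lead? The path closes with a -42.0 kcal/mol reaction energy at ωB97M-V/def2-TZVP//B3LYP-D3(BJ)/def2-SVP in the gas phase, in electronic energy, between the minima at the two ends of the path. The geometry's own level finds a -39.9 kcal/mol reaction energy at B3LYP-D3(BJ)/def2-SVP in the gas phase, in electronic energy, between the minima at the two ends of the path. The two sides, set apart, show a -48.9 kcal/mol reaction energy at ωB97M-V/def2-TZVP//B3LYP-D3(BJ)/def2-SVP in the gas phase, in electronic energy, between the separate, relaxed molecules of the two sides. The blind forecast of -43.0 kcal/mol for the reaction energy in electronic energy between the separate, relaxed molecules of the two sides at ωB97M-V/def2-TZVP//B3LYP-D3(BJ)/def2-SVP in the gas phase came out 5.9 kcal/mol too high.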